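In `C[C:1](=O)[O:9]N[C:4](N)=[CH2:8]>>C[C:1](=O)[CH2:8][C:4]1(N)N[O:9]1`, an acetyl group sits on O9 through its carbonyl carbon C1, and an amino group sits on C4, right beside the methylene end C8. The bonds that change in this step: a carbon-carbon bond forms, a carbon-oxygen bond forms, a carbon-oxygen bond breaks and a carbon-carbon double bond becomes a single bond; the members of its class, steps that start from one molecule, drawn from a public data set and recomputed here, share this pattern. In the steps of one class the same bonds change and the same ones share an atom; the members have at most 10 non-hydrogen atoms.

What is the reactant? It is an open chain, `[CH2:8]=[C:4](N)N[O:9][C:1](C)=O`. O9 joins C1 to a nitrogen that carries one hydrogen, and this nitrogen is bonded to C4. C4 carries two nitrogens, one of them the amino group, and its double bond runs to C8, a terminal carbon with two hydrogens.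

Which bonds change at the acetyl group? C1-O9 breaks and C1-C8 forms: the acetyl group passes from O9 to C8.

What becomes of O9 and C4? C4-O9 forms, and C4-C8 drops to a single bond. At the saddle point the reacting atoms form a ring of four atoms.

What is new in the product? The molecule `C[C:1](=O)[CH2:8][C:4]1(N)N[O:9]1` holds a ring of three atoms: C4, O9 and the nitrogen that joined them in the reactant. C4 now bears the amino group, and C8, as a methylene group, links C4 to the ketone carbon C1.

Geometries from B3LYP-D3(BJ)/def2-SVP; on them electronic energies in the gas phase, barriers from the minimum at the reactant end of the path.

51.3 kcal/mol at M06-2X/def2-TZVP, 48.8 kcal/mol at ωB97M-V/def2-TZVP: this step's barrier moves by -2.5 kcal/mol between the two. Over 125 steps of the class, computed alike, that change has a median of -2.7 kcal/mol; its middle eight tenths run from -3.8 kcal/mol to -1.8 kcal/mol: this step lies inside that span. What carries over to a next step computed alike is the barrier at M06-2X/def2-TZVP plus the class's median, with an allowance of 1.1 kcal/mol, as an estimate of the barrier at ωB97M-V/def2-TZVP: the sum lay that near in eight of ten or more of the steps counted. This step's own barriers, 51.3 kcal/mol at M06-2X/def2-TZVP and 48.8 kcal/mol at ωB97M-V/def2-TZVP, differ by 2.5 kcal/mol; the sum with the median, 48.6 kcal/mol, is 0.2 kcal/mol off, within the allowance. The 125 steps counted include this step.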